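Take `C[C:1](=O)[N:9](C)/[C:2](C)=[N:6]/c1cccc(Cl)c1>>C[C:1](=O)[N:6](c1cccc(Cl)c1)/[C:2](C)=[N:9]/C` and read off what sits on and next to the reacting atoms. As drawn, from left to right, this step is a 1,3-shift of an acyl group between the two nitrogens of an amidine.

What do you find on each of those atoms in the reactant? Start at N9. It carries three groups through single bonds: a methyl group, the carbonyl carbon C1 and the amidine carbon C2. C1 belongs to an acetyl group, so besides N9 it bears a doubly bonded oxygen and a methyl group. C2 bears a methyl group of its own and is joined to N6 by a double bond. And N6? It has two partners as drawn, C2 and a six-membered aromatic ring, and that ring carries a chlorine meta to the nitrogen. Neither nitrogen bears a hydrogen, and no atom on either side has a formal charge.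

Which bonds have to change? C1-N9 breaks, and C1-N6 forms. N9-C2 rises to a double bond, and C2-N6 drops to a single bond. Everything else stays where it is drawn: the oxygen and the methyl group remain on C1, the methyl group on C2 remains there, and the chlorinated ring remains on N6, as does the methyl group on N9.

What is new in the product? N6 is now the nitrogen with three single bonds, to the acetyl carbon C1, to C2 and to the ring, while N9 has two partners, its methyl group and the doubly bonded C2.

Geometries from B3LYP-D3(BJ)/def2-SVP; on them electronic energies in the gas phase, barriers from the reactant at its lowest located minimum. The barrier of this step: 30.3 kcal/mol at B3LYP/def2-SVP; 30.1 kcal/mol at B3LYP-D3(BJ)/def2-SVP; the move, -0.2 kcal/mol. For that change the class's median is 0.0 kcal/mol over 51 steps computed alike; eight of ten lie between -0.8 kcal/mol and +0.8 kcal/mol; this step lies inside that span. The class's median move, 0.0 kcal/mol, is small: what counts on a next step of this class computed alike is the allowance: the barrier at B3LYP/def2-SVP with the median added came within 0.8 kcal/mol of the barrier at B3LYP-D3(BJ)/def2-SVP in eight of ten or more of these steps. This step's own sum, 30.3 kcal/mol, misses its barrier at B3LYP-D3(BJ)/def2-SVP by 0.2 kcal/mol: within the allowance; with nothing added the two barriers lie 0.2 kcal/mol apart; this step is one of the 51 steps counted.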